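Here's the structure to study. `C[O:1][c:7]1ncc[cH:6][c:8]1-[c:9]1[n:3]cnc2n(CCN3CCCCC3)n[cH:5][c:4]21` Start at the far end of the chain, at the piperidine, a saturated six-membered ring with a single nitrogen. From that nitrogen a two-carbon link runs to a nitrogen of a five-membered ring, the pyrazole, whose neighbouring nitrogen leads on to the carbon bearing H5 and then to C4. That ring is fused through C4 to a six-membered ring with two nitrogens, and C9 sits in this ring between N3 and C4. From C9 a single bond goes out to C8 of a pyridine ring, and that bond, C8-C9, is the moving part. The motion is a rotation around the bond between two aromatic rings, through the flat form. Of the four atoms beside the axis, C6 bears a hydrogen, C7 bears a methoxy group, N3 is bare and C4 belongs to a fused ring.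

The forecaster saw a tighter and a looser flank on each ring and judged that the flat form paired them sensibly, with the oxygen side facing the bare nitrogen and the methoxy group kept away from H5. Two penalties still remained in that form, the forecaster reasoned: the lone pairs of O1 and N3 were pushed together, and H6 pressed towards C4 and H5, though the five-membered ring splayed H5 outward and softened that contact. The methoxy methyl was taken to lie in the pyridine plane, turned towards the ring nitrogen, adding little direct bulk. Conjugation between two electron-poor rings seemed to offer only modest help at the flat form, while the bond could stretch and the angles open to ease the strain. The forecaster therefore settled on a twisted minimum and a moderate barrier, well below that of a fully crowded biaryl.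

OrbMol v2 (a neural network potential) provided energies and coordinates. Geometry first. At the saddle point C7 faces N3 and C6 faces C4. The twist about C8-C9 reads 0° at the saddle, against about 65° at the start and about 55° at the end. The torsion angle C7-C8-C9-C4 is 180° in the transition structure. C8-C9 keeps the value 1.48 Å from start to end. The angle C8-C9-C4 goes from 121° through 124° in the transition state to 121°. The potential was trained to match ωB97M-V with def2-TZVPD. Then the contacts. Where C7 passes N3, the nearest approach is O1···N3 at 2.63 Å. Where C6 passes C4, H6···H5 closes to 1.86 Å at the transition state. Barriers start from the starting minimum, as gas-phase electronic energy. The path makes a climb of 5.4 kcal/mol to the saddle point. The path was followed from one starting conformer. The end minus the start comes to 0.4 kcal/mol, and the two count as level. Scoring the forecast: the guess for the barrier, 7.0 kcal/mol, turned out 1.6 kcal/mol too high. The guess for the twist at the start, 52°, lay about 13° too narrow. The passage with C7 facing C4 was not computed.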